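`COC(=O)[C:1]1=[C:7](OC(C)(C)C)[O:10][C:9](=[O:3])[C:8]1=[O:4]`

Five atoms make up the ring: C1, C7, O10, C9 and C8. C1 bears a methyl ester group and C7 bears a tert-butoxy group, and these two carbons are joined by a double bond. C8 and C9 are neighbouring carbonyl carbons of the ring, C8 with O4 and C9 with O3. C8 is also bonded to C1, and O10 links C9 to C7. C9 therefore sits between the ring oxygen and C8, with both of its ring bonds at the reacting centre.

What does the step as drawn do to this ring? It reads `COC(=O)[C:1]1=[C:7](OC(C)(C)C)[O:10][C:9](=[O:3])[C:8]1=[O:4]>>COC(=O)[C:1]([C:7](OC(C)(C)C)=[O:10])=[C:8]=[O:4].[C-:9]#[O+:3]`. The step drawn here, read from left to right, is a loss of carbon monoxide from a furan-2,3-dione to an alpha-oxoketene. O10-C9 and C9-C8 break, and C9 leaves with O3 as C9-O3 rises to a triple bond. In what remains, C1-C7 drops to a single bond, while O10-C7 and C8-C1 each rise to a double bond.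

Where do the structures come from? The saddle point and the minima on both sides were optimised at B3LYP-D3(BJ)/def2-SVP in gas phase. The other two levels, PBE0-D3(BJ)/def2-SVP and ωB97X-D/6-311+G(d,p), are single points on those geometries. Two things stay open from the drawing alone: what does the barrier come to at each level, and what does the reaction energy come to?

How far does the barrier depend on the level? What follows is electronic energy at B3LYP-D3(BJ)/def2-SVP in the gas phase wherever nothing else is named, with each barrier counted from the reactant at its lowest located minimum. Take first the level that shares its basis set with the geometry's own: in electronic energy in the gas phase, the change from B3LYP-D3(BJ)/def2-SVP to PBE0-D3(BJ)/def2-SVP//B3LYP-D3(BJ)/def2-SVP raises the barrier, counted from the reactant at its lowest located minimum, by 6.0 kcal/mol. And the level with another functional and another basis set? In electronic energy in the gas phase, the change from B3LYP-D3(BJ)/def2-SVP to ωB97X-D/6-311+G(d,p)//B3LYP-D3(BJ)/def2-SVP moves the barrier, counted from the reactant at its lowest located minimum, by 1.0 kcal/mol, which counts as about the same.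

What, then, are the barriers themselves? Keeping the structures of the saddle point and of the minima on both sides as B3LYP-D3(BJ)/def2-SVP gave them, the barrier in electronic energy above the reactant at its lowest located minimum in the gas phase is 21.1 kcal/mol at B3LYP-D3(BJ)/def2-SVP, 27.0 kcal/mol at PBE0-D3(BJ)/def2-SVP and 22.1 kcal/mol at ωB97X-D/6-311+G(d,p).

That leaves the two ends of the step, the ring on one side and the two separate products on the other. The step as drawn has a reaction energy in electronic energy between the separate, relaxed molecules of the two sides at B3LYP-D3(BJ)/def2-SVP in the gas phase that comes to 10.1 kcal/mol. Next stands a reaction energy in electronic energy between the separate, relaxed molecules of the two sides at PBE0-D3(BJ)/def2-SVP//B3LYP-D3(BJ)/def2-SVP in the gas phase that comes to 18.0 kcal/mol. Last comes a reaction energy in electronic energy between the separate, relaxed molecules of the two sides at ωB97X-D/6-311+G(d,p)//B3LYP-D3(BJ)/def2-SVP in the gas phase that comes to 4.9 kcal/mol.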